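`c1cc(ccc1)[C@@H]1[N:8](C)[C@@H](CC1)c1onc(C)c1.C[CH2:6][Br:9]`

The bond to be made is N8-C6 and the bond to be broken is C6-Br9, in `c1cc(ccc1)[C@@H]1[N:8](C)[C@@H](CC1)c1onc(C)c1.C[CH2:6][Br:9]>>Cc1cc([C@@H]2CC[C@H](c3ccccc3)[N@@+:8]2(C)[CH2:6]C)on1.[Br-:9]`. In kind, the step is an SN2 attack on an alkyl halide by a tertiary amine. The substrate carries a five-membered saturated ring with a phenyl group on one ring carbon and a methyl-bearing heteroaromatic ring on another. In the substrate N8 is neutral and bonded to three carbons; C6 is the methylene carbon of the bromoethane and carries Br9. In the product N8 bears a formal positive charge and four carbons, C6 among them, and Br9 is a bromide anion. Two neutral molecules thus give a pair of ions. How high is the saddle point of this step, and can one number say it? What happens to that height when the kind of energy changes, and when the zero of the count changes?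

For the height itself, the scale is gas-phase electronic energy, from the separate molecules, unless noted. OrbMol v2 (a neural network potential) supplied the coordinates and energies. On that convention the step has a barrier of 22.3 kcal/mol, in electronic energy, above the isolated molecules. The next kind of energy here is free energy. In the treatment of low modes after Grimme, each vibration's entropy lies between that of a harmonic oscillator and that of a free rotor, the softer the vibration, the closer to the rotor, while zero-point energy and enthalpy stay harmonic. The same saddle point then stands at a barrier of 36.5 kcal/mol, in free energy (low modes after Grimme, at 298 K and 1 atm), above the separated molecules. Put as a shift, the barrier measured from the isolated molecules grows by 14.2 kcal/mol once free energy replaces electronic energy. The barrier comes from one starting conformer.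

From where is the barrier counted? Two reactants offer two zeros: the molecules apart, and the two partners held in contact. Counting from the complex of the two partners instead of the separate molecules adds 4.8 kcal/mol to the electronic barrier. Counted that way, this step shows a barrier of 27.1 kcal/mol, in electronic energy, above the complex of both partners. The free-energy counterpart is a barrier of 29.4 kcal/mol, in free energy, above the complex of the two partners. The potential aims to copy ωB97M-V in def2-TZVPD.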